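Both reactions start from the same aldehyde, `O=Cc1cccc(OC(F)(F)F)c1`, and in both a nitrile oxide adds across its carbon-oxygen double bond to give a ring of five atoms. Drawn with labels for the trifluoromethyl member, the reaction is `FC(F)(F)[C:4]#[N+:6][O-:5].FC(F)(F)Oc1cccc([CH:1]=[O:3])c1>>FC(F)(F)Oc1cccc([C@H:1]2[O:5][N:6]=[C:4](C(F)(F)F)[O:3]2)c1`. The vinyl member uses `C=C[C:4]#[N+:6][O-:5]` as its partner and carries the same labels. Two new bonds form in each, C4-O3 and O5-C1, while O3-C1 drops to a single bond and C4-N6 drops from a triple to a double bond.

What a chemist changes here is the group on C4: trifluoromethyl in one reaction, vinyl in the other. C4 itself gains a bond, and the group is attached directly to it. For anyone choosing a partner, the open questions are plain. How high is the barrier with each group? What do the two new bonds do at the transition state? What happens on the reacting atoms themselves?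

On the energies, barriers are counted from the complex of the two partners; unless something else is named they are given in electronic energy, in the gas phase, at ωB97M-V/def2-TZVP//B3LYP-D3(BJ)/def2-SVP. Going from the vinyl member to the trifluoromethyl member raises the barrier in electronic energy above the complex of the two partners at ωB97M-V/def2-TZVP//B3LYP-D3(BJ)/def2-SVP in the gas phase by 1.5 kcal/mol, from 18.0 kcal/mol to 19.5 kcal/mol.

That is the result to look into, and the place to look is the transition state of each member. For that, bond orders are Wiberg bond orders in the IAO basis and charges are IAO charges, at B3LYP-D3(BJ)/def2-SVP. In the calculation, the transition state is early in both members.

The group stands on C4. The bond to ask about now is C4-O3, and then O5-C1 at the other end of the new ring. How far has each come in the two members? The two members are about the same in the mean share of their change in bond order that the two forming bonds have made, the charge on O5 and the charge on C1, all at the transition state. Within the vinyl member, at the transition state of the vinyl member, C4-O3 and O5-C1 are about equally far along.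

Next I want to know how evenly the two bonds move across the pair. The synchronicity at the transition state of the trifluoromethyl member, 0.83, is smaller than that at the transition state of the vinyl member, 0.95. Then the end of the path, the ring product in each case: the reaction energy in electronic energy between the minima at the two ends of the path at ωB97M-V/def2-TZVP//B3LYP-D3(BJ)/def2-SVP in the gas phase for the trifluoromethyl member, -32.7 kcal/mol, is lower than that for the vinyl member, -30.8 kcal/mol.

The atom carrying the group comes next: the charge on C4 at the transition state of the vinyl member, 0.18 e, is more positive than that at the transition state of the trifluoromethyl member, 0.08 e. At the aldehyde oxygen, the charge on O3 at the transition state of the trifluoromethyl member, -0.38 e, is more positive than that at the transition state of the vinyl member, -0.42 e.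

Does the charge on O3 go along with the barrier here?

In this pair the lower barrier in electronic energy above the complex of the two partners at ωB97M-V/def2-TZVP//B3LYP-D3(BJ)/def2-SVP in the gas phase goes with the more negative charge on O3 at the transition state.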